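`C/[N:7]=[N+:6](\C)[N-:2]C(=O)C(F)(F)F.C=CC[CH:4]=[CH2:8]`

Two bonds have to be made here, N7-C8 and N2-C4, and this is the reaction that makes them: `C/[N:7]=[N+:6](\C)[N-:2]C(=O)C(F)(F)F.C=CC[CH:4]=[CH2:8]>>C=CC[C@H:4]1[N:2](C(=O)C(F)(F)F)[N:6](C)[N:7](C)[CH2:8]1`. As drawn, from left to right, this step is a 1,3-dipolar cycloaddition of an azimine to an alkene.

Which molecule is which? The azimine, `C/[N:7]=[N+:6](\C)[N-:2]C(=O)C(F)(F)F`, is built on a chain of three nitrogens: N7, N6 and N2. What sits on that chain? N7 carries a methyl group and a double bond to N6. N6 carries the formal positive charge and a second methyl group. N2 carries the formal negative charge and a trifluoroacetyl group, attached through its carbonyl carbon.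

The alkene, `C=CC[CH:4]=[CH2:8]`, is a chain of five carbons with a double bond at each end and one methylene group between them. Only one of those double bonds reacts, C8-C4. C8 is a methylene end with two hydrogens. C4 has one hydrogen and an allyl group, whose own double bond stays as drawn.

And what has to be broken? As drawn, no bond breaks outright. N7-N6 drops to a single bond, and C8-C4 drops to a single bond. The two ends of the nitrogen chain each take one alkene carbon: N7 bonds to C8, and N2 bonds to C4. At the saddle point the reacting atoms form a ring of five atoms, and the transition state is endo.

What is new in the product, `C=CC[C@@H:4]1[CH2:8][N:7](C)[N:6](C)[N:2]1C(=O)C(F)(F)F`? It has a saturated five-membered ring of three nitrogens and two carbons, and the formal charges are gone. N2 keeps its trifluoroacetyl group, N6 and N7 keep one methyl group each, and C4, drawn as a stereocentre, bears the allyl group and one hydrogen.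

The geometries come from B3LYP-D3(BJ)/def2-SVP; the barriers, electronic energies in the gas phase, count from the separated molecules. From B3LYP/def2-SVP to B3LYP-D3(BJ)/def2-SVP this step's barrier goes from 14.7 kcal/mol to 4.7 kcal/mol: by -10.0 kcal/mol. Over 162 steps of the class, computed alike, that change has a median of -10.3 kcal/mol; its middle eight tenths run from -11.6 kcal/mol to -8.5 kcal/mol: this step lies inside that span. For a next step of this class computed alike: add the class's median to the barrier at B3LYP/def2-SVP and allow for 1.8 kcal/mol: in eight of ten or more of these steps the sum lay that near the barrier at B3LYP-D3(BJ)/def2-SVP. This step's own sum, 4.4 kcal/mol, misses its barrier at B3LYP-D3(BJ)/def2-SVP by 0.3 kcal/mol: within the allowance; with nothing added the two barriers lie 10.0 kcal/mol apart; this step is one of the 162 steps counted. With the geometries unchanged, a better level, ωB97M-V/def2-TZVP, gives this step a barrier of 11.9 kcal/mol.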